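Start with what sits at the reacting atoms, as you can read it off the reaction as drawn: `O=[C:1]=[CH2:6].CCO[CH:9]=[CH2:7]>>CCO[C@@H:9]1[CH2:6][C:1](=O)[CH2:7]1`. As drawn, from left to right, this step is a [2+2] cycloaddition of a ketene with an alkene to a cyclobutanone.

What do you have on the left? On one side stands the unsubstituted ketene, a chain of oxygen, C1 and C6 joined by two double bonds. C1 carries the oxygen and bears no hydrogen. C6 bears two hydrogens, a methylene end with nothing else on it. On the other side stands ethyl vinyl ether, whose carbon-carbon double bond joins C9 and C7. What sits on C9? One hydrogen and the ethoxy group, attached through its oxygen. And on C7? Two hydrogens: this is again a methylene end, and the ethoxy oxygen stands one atom away from it, on its neighbour C9.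

Which bonds have to change? Two bonds form: C6-C9, between the methylene end of the ketene and the ether carbon, and C1-C7, between the ketene carbon that bears the oxygen and the methylene end of the alkene. Look at how the labels pair the atoms: the oxygen-bearing carbon of each molecule meets the methylene end of the other. C6-C1 drops to a single bond, and C7-C9 drops to a single bond.

What is new on the right? A four-membered carbon ring made of C9, C6, C1 and C7. C1 is now a ring ketone carbon between the methylene groups C6 and C7, and C9 bears the ethoxy group and one hydrogen; it is not a stereocentre, and its stereo mark in the drawn product comes only from the labels.

Geometries from B3LYP-D3(BJ)/def2-SVP; on them electronic energies in the gas phase, barriers from the separated molecules. Between M06-2X/def2-TZVP and ωB97M-V/def2-TZVP this step's barrier moves by -0.5 kcal/mol: from 22.9 kcal/mol to 22.4 kcal/mol. Eight of ten of the 86 steps of its class computed alike show a move between -0.5 kcal/mol and +0.5 kcal/mol, with a median of +0.1 kcal/mol: this step lies at the lower edge of that span. Between M06-2X/def2-TZVP and ωB97M-V/def2-TZVP the class's median move is small, +0.1 kcal/mol: on a next step of this class computed alike it is the allowance that counts: 0.6 kcal/mol around the barrier at M06-2X/def2-TZVP with the median added, as in eight of ten or more of these steps. For this step the sum is 23.0 kcal/mol and the barrier at ωB97M-V/def2-TZVP 22.4 kcal/mol: 0.6 kcal/mol apart, within the allowance.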